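How high is the barrier in `O=[S@:3]1[CH2:9][CH:6]=[CH:1][C@@H:8](c2ccccc2F)[O:4]1>>O=[S:3]=[O:4].Fc1ccccc1/[CH:8]=[CH:1]/[CH:6]=[CH2:9]`, and what does its transition state look like?

Let us take it slowly, and start where a forecaster with only the structures would start: at C8, the ring carbon that bears the fluorophenyl group. The forecaster reasoned that this aryl ring would take up the character developing at C8 as C8-O4 stretched. The forecaster assumed that C9 would have no such help as a plain methylene on sulfur. The forecaster argued that a carbon-sulfur bond would start out long. It concluded that C9-S3 would be the longer of the two partial bonds in absolute length, and that C8-O4 would have stretched further in proportion to its start. The forecaster judged that the loss of sulfur dioxide should be easy, and that the aryl group at C8 should bring the barrier down further. The forecaster reasoned that two sigma bonds would give way to one pi bond and a weak sulfur-oxygen bond. It concluded that the transition state would be central.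

As drawn, from left to right, this step is a retro-hetero-Diels-Alder loss of sulfur dioxide from a sultine to a diene.

Now read the drawing atom by atom. The ring of the reactant holds S3, O4, C8, C1, C6 and C9, six atoms in all, and S3 carries a second oxygen outside the ring. C8 is bonded to O4 and to C1, while C9 is bonded to S3 and to C6. Two bonds must break: C9-S3 and C8-O4. In the drawing, C6-C1 drops to a single bond, while C9-C6 and C1-C8 each rise to a double bond. O4-S3 rises to a double bond as well, and sulfur leaves with both its oxygens as one molecule. On the product side the four carbons C8, C1, C6 and C9 form a chain, with the fluorophenyl group still on C8.

Now we can go through the calculation, one question at a time. There, the path has a single stage, and the transition state carries a single imaginary frequency of 336i cm-1. This transition state is endo, and its reacting atoms form a ring of six atoms.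

Begin with the bond to sulfur. The optimised sultine has a C9-S3 distance of 1.85 Å at the reactant end of the path. Then comes a C9-S3 distance of 2.18 Å at the transition state. The forecast of 2.35 Å for C9-S3 came out 0.17 Å too long.

Next, look at the bond to the ring oxygen. Its story opens with a C8-O4 distance of 1.45 Å at the reactant end of the path. Then comes a C8-O4 distance of 1.96 Å at the transition state. The forecast of 2.25 Å for C8-O4 came out 0.29 Å too long.

How high is the climb to this structure? Unless something else is named, an energy here is an electronic energy at ωB97M-V/def2-TZVP on geometries from B3LYP-D3(BJ)/def2-SVP in the gas phase, and a barrier is counted from the reactant at its lowest located minimum. The climb comes out as a barrier of 19.5 kcal/mol in electronic energy above the reactant at its lowest located minimum at ωB97M-V/def2-TZVP//B3LYP-D3(BJ)/def2-SVP in the gas phase. The blind forecast of 22.0 kcal/mol for the barrier in electronic energy above the reactant at its lowest located minimum at ωB97M-V/def2-TZVP//B3LYP-D3(BJ)/def2-SVP in the gas phase came out 2.5 kcal/mol too high. For the products, sulfur dioxide and the diene, the calculation has a reaction energy of 5.5 kcal/mol in electronic energy between the separate, relaxed molecules of the two sides at ωB97M-V/def2-TZVP//B3LYP-D3(BJ)/def2-SVP in the gas phase.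

Last comes the look of the transition state. The charges are IAO charges and the bond orders are of Wiberg's kind, in the IAO basis, at B3LYP-D3(BJ)/def2-SVP. The two breaking bonds show C9-S3 with a bond order of 0.48 at the transition state and C8-O4 with a bond order of 0.40. Along the carbon chain stand C9-C6 with a bond order of 1.30, C1-C8 with a bond order of 1.31 and C6-C1 with a bond order of 1.53. At the departing sulfur there is O4-S3 with a bond order of 1.06. C9-S3 has covered 45% of the way to its product bond order, and C8-O4 has covered 57% of the way to its product bond order. C9-S3 makes up 30% of the stretching of the two breaking bonds in the imaginary mode, and C8-O4 makes up 70% of the stretching of the two breaking bonds in the imaginary mode. On average the two breaking bonds stand at 51% of their change in bond order at the transition state, and the structure has a synchronicity of 0.88 at the transition state. The blind forecast that the transition state would be central holds: the transition state is central.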